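`COC(=O)[C:4]#[N+:6][N-:9]C.C1C[C:5](=[O:8])C1`

Take the atoms in which the bonds change, C4, N6, N9, C5 and O8, and read them from the reaction as drawn: `COC(=O)[C:4]#[N+:6][N-:9]C.C1C[C:5](=[O:8])C1>>COC(=O)[C:4]1=[N:6][N:9](C)[C:5]2(CCC2)[O:8]1`. At the saddle point these reacting atoms form a ring of five atoms. As drawn, from left to right, this step is a 1,3-dipolar cycloaddition of a nitrile imine to a carbonyl group.

What are the two molecules? On the left you have `C[N-:9][N+:6]#[C:4]C(=O)OC`, an open chain of three reacting atoms, C4, N6 and N9. C4 carries the methyl ester group and is drawn with a triple bond to N6. N6 bears a formal positive charge. N9 bears a formal negative charge and a methyl group, and a single bond links it to N6. The partner is `[O:8]=[C:5]1CCC1`, cyclobutanone. Its four-membered ring is all carbon, and C5 is the carbonyl carbon of that ring, with a double bond to O8 and a methylene group on either side.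

Which bonds must form? You can count two: C4-O8 joins the carbon end of the chain to the oxygen, and N9-C5 joins the nitrogen end of the chain to the carbonyl carbon. And what gives way? O8-C5 drops to a single bond. C4-N6 drops from the triple bond as drawn to a double bond.

Where does that leave you? The product, `COC(=O)[C:4]1=[N:6][N:9](C)[C:5]2(CCC2)[O:8]1`, is drawn without formal charges. New in it is a ring closed by C4-O8 and N9-C5, and this ring shares C5 with the four-membered ring. C5 now bears O8 and N9, and C4 bears O8, the ester group and its double bond to N6.

B3LYP-D3(BJ)/def2-SVP, gas phase, for energies, geometries and harmonic frequencies alike; in this class two molecules meet at the saddle point, and both barriers count from the separated molecules. The energy that vibrations keep at absolute zero, the zero-point energy, differs between starting point and saddle point: that difference is added. In electronic energy 5.9 kcal/mol, with zero-point energy 6.9 kcal/mol: this reaction's correction comes to +1.0 kcal/mol. In the 39 reactions counted for this class the median correction is +1.4 kcal/mol, four in five from +0.8 kcal/mol to +1.9 kcal/mol. What to try on a further reaction of the class: add 1.4 kcal/mol, allow a margin of 0.6 kcal/mol; at least four cases in five stayed inside that. Here: 5.9 kcal/mol plus 1.4 kcal/mol makes 7.3 kcal/mol, against 6.9 kcal/mol computed: 0.4 kcal/mol apart, inside the margin.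

How often such an estimate holds was counted on some computed cases of the class; for further cases it may hold less often.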